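Let's start with what the drawing tells you, before any energy: `c1ccc([N+:1](=[CH2:5])[O-:7])cc1.FC(F)[C:9]#[CH:6]>>FC(F)[C:9]1=[CH:6][O:7][N:1](c2ccccc2)[CH2:5]1`. What sits on the reacting atoms? N1 carries a phenyl ring and a formal positive charge, and it is joined to the methylene carbon C5 and to O7, which carries a formal negative charge. On the other partner, C9 bears a difluoromethyl group and C6 bears one hydrogen.

As drawn, from left to right, this step is a 1,3-dipolar cycloaddition of a nitrone to an alkyne.

Which bonds must form? You can read them straight off the product: C5-C9 and O7-C6 are the two new bonds, and a five-membered ring closes through C5, C9, C6, O7 and N1. C5-N1 drops to a single bond. C9-C6, a triple bond as drawn on the left, is a double bond as drawn on the right.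

At the saddle point the reacting atoms form a ring of five atoms. That saddle point and the minima on both sides were optimised at B3LYP-D3(BJ)/def2-SVP, and each further level you meet today is a single point on those structures. So you have two open questions. How high is the barrier? And how far does the number differ from level to level?

Unless something else is named, barriers are counted from the separated molecules and given in electronic energy, in the gas phase, at B3LYP-D3(BJ)/def2-SVP. For this step the calculation finds a barrier of 1.6 kcal/mol at B3LYP-D3(BJ)/def2-SVP in the gas phase, in electronic energy, above the separated molecules. Is there a second place to count from? Yes, the two partners also form a complex, and the saddle point then stands at a barrier of 9.6 kcal/mol at B3LYP-D3(BJ)/def2-SVP in the gas phase, in electronic energy, above the complex of the two partners. Counted from the complex of the two partners the barrier in electronic energy at B3LYP-D3(BJ)/def2-SVP in the gas phase is 8.0 kcal/mol higher than counted from the separated molecules. The depth of the complex is no sharp number here: in a double-zeta basis close partners borrow each other's basis functions, and that lowers both the complex and the transition state by a few kcal/mol against the separated molecules.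

Now keep the structures and change the level. The first single point yields a barrier of 6.7 kcal/mol at ωB97M-V/def2-TZVP//B3LYP-D3(BJ)/def2-SVP in the gas phase, in electronic energy, above the separated molecules. The second single point brings a barrier of 7.3 kcal/mol at ωB97X-D/6-311+G(d,p)//B3LYP-D3(BJ)/def2-SVP in the gas phase, in electronic energy, above the separated molecules.

What about the step as a whole, product against reactants? On the geometry's own level you get a reaction energy of -60.4 kcal/mol at B3LYP-D3(BJ)/def2-SVP in the gas phase, in electronic energy, between the separate, relaxed molecules of the two sides. The first single point yields a reaction energy of -58.9 kcal/mol at ωB97M-V/def2-TZVP//B3LYP-D3(BJ)/def2-SVP in the gas phase, in electronic energy, between the separate, relaxed molecules of the two sides. The second brings a reaction energy of -58.1 kcal/mol at ωB97X-D/6-311+G(d,p)//B3LYP-D3(BJ)/def2-SVP in the gas phase, in electronic energy, between the separate, relaxed molecules of the two sides.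

Back to the barrier, then, and to the shifts, taken in the same sequence of levels. What does each change of level amount to? In electronic energy in the gas phase, the change from B3LYP-D3(BJ)/def2-SVP to ωB97M-V/def2-TZVP//B3LYP-D3(BJ)/def2-SVP raises the barrier, counted from the separated molecules, by 5.1 kcal/mol. For the remaining level, in electronic energy in the gas phase, the change from B3LYP-D3(BJ)/def2-SVP to ωB97X-D/6-311+G(d,p)//B3LYP-D3(BJ)/def2-SVP raises the barrier, counted from the separated molecules, by 5.7 kcal/mol.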